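Student: Which bonds have to be made and which broken in `COC(=O)[c:9]1[n:6][n:11][cH:7][n:2][n:5]1.C[C:3]#[CH:4]>>COC(=O)[C@@:9]12[N:6]=[N:11][C@@H:7]([N:2]=[N:5]1)[CH:4]=[C:3]2C`?

Tutor: Two bonds have to be made, C9-C3 and C7-C4. As drawn, from left to right, this step is a Diels-Alder reaction of an azine with an alkyne. On the left stand two molecules. The azine is a six-membered ring of four nitrogens and two carbons, with N5 and N6 flanking C9, and N2 and N11 flanking C7; C9 carries a methyl ester group and C7 a hydrogen. The alkyne is propyne, with a methyl group on C3 and a hydrogen on C4. The new bond C9-C3 joins the ester-bearing ring carbon to the methyl-bearing alkyne carbon, and the new bond C7-C4 joins the two carbons that each carry a hydrogen. No bonded pair of atoms comes apart; the other changes are in the multiplicity of bonds as drawn. C3-C4 drops from a triple to a double bond. C9-N5, C9-N6, N2-C7 and N11-C7 each drop to a single bond, while N5-N2 and N6-N11 each rise to a double bond. On the right stands one bicyclic molecule: C9 and C7 are its bridgeheads, linked by three two-atom bridges, two of them pairs of nitrogens and one the pair of carbons from propyne. A reaction energy is the difference between the separate, relaxed molecules of the two sides; both levels are run on one set of geometries, from B3LYP-D3(BJ)/def2-SVP; electronic energies in the gas phase are used throughout. For this step the calculation gives a reaction energy of -39.1 kcal/mol at M06-2X/def2-TZVP and of -41.9 kcal/mol at ωB97M-V/def2-TZVP; that is a shift of -2.8 kcal/mol. Among the 182 steps counted for this class, the shift has its median at -3.1 kcal/mol; -4.0 kcal/mol to -2.2 kcal/mol holds eight of ten; this step is among those counted and lies inside that span. For a further step of this class, take 3.1 kcal/mol off the value at M06-2X/def2-TZVP, and the result estimates that step's reaction energy at ωB97M-V/def2-TZVP, usually to within 0.9 kcal/mol, that span's farthest reach from its median; that margin is on the change of level alone. Applied to this step, the rule turns -39.1 kcal/mol into -42.2 kcal/mol (less 3.1 kcal/mol), where ωB97M-V/def2-TZVP gives -41.9 kcal/mol, 0.3 kcal/mol away, inside the margin; the rule aside, 2.8 kcal/mol separates the value at M06-2X/def2-TZVP from the value at ωB97M-V/def2-TZVP.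

How often such an estimate holds was counted on some computed cases of the class; for further cases it may hold less often.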